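`Fc1cccc([C@H:3]([F:9])[CH2:6][SiH3:7])c1>>Fc1cccc([CH:3]=[CH2:6])c1.[F:9][SiH3:7]`

`c1cc([C@@H:3]([F:9])[CH2:6][SiH3:7])ccn1>>[F:9][SiH3:7].c1cc([CH:3]=[CH2:6])ccn1`

As drawn, from left to right, either reaction is a four-centre beta-elimination of a 2-substituted ethylsilane.

The aryl group on C3 is the single change between the two structures: a 3-fluorophenyl ring in the 3-fluorophenyl member, a 4-pyridyl ring in the 4-pyridyl member. Each reactant is a two-carbon chain with a silyl group on its methylene end, C6, and with F9, one hydrogen and the ring on its other end, C3, a stereocentre. In both reactions Si7-F9 forms, Si7-C6 breaks and C3-F9 breaks, and C6-C3 rises to a double bond. The changed group is bonded directly to C3, an atom whose bond to F9 breaks, and none of the bonds that form or break lies within it. Inside the ring, in the 3-fluorophenyl member a ring fluorine stands meta to the carbon bonded to C3, and in the 4-pyridyl member a ring nitrogen stands para to that carbon. That ring fluorine is a different atom from F9 and stays on the ring. The products of each reaction are fluorosilane, which holds Si7 and F9, and an alkene whose double bond joins C3 and C6 and which still carries the ring of its member.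

For either member a barrier is the height above the reactant at its lowest located minimum; the numbers compared are barriers at B3LYP-D3(BJ)/def2-SVP in the gas phase; both kinds of energy rest on the geometries computed at B3LYP-D3(BJ)/def2-SVP, and the harmonic frequencies are computed there too; gaps of 1.0 kcal/mol or less are left uncalled; a free energy here means 298.15 K and an ideal gas at 1 atm for every molecule.

In electronic energy the barrier is 32.0 kcal/mol for the 3-fluorophenyl member and 33.5 kcal/mol for the 4-pyridyl member; the gap is 1.5 kcal/mol, and the lower barrier is the 3-fluorophenyl member's.

In free energy, the 3-fluorophenyl member has a barrier of 30.7 kcal/mol and the 4-pyridyl member one of 32.3 kcal/mol: the two lie 1.6 kcal/mol apart, and the 3-fluorophenyl member has the lower barrier.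

Going from electronic energy to free energy, the barrier of the 3-fluorophenyl member moves by -1.3 kcal/mol, that of the 4-pyridyl member by -1.2 kcal/mol; with its sign, as the 4-pyridyl member's barrier less the 3-fluorophenyl member's, the gap reads +1.5 kcal/mol and then +1.6 kcal/mol: a move of 0.1 kcal/mol.

For the 187 pairs counted in this class, which 146 reactions make up, 1.3 kcal/mol is the median size of a barrier's move and 0.6 kcal/mol that of a gap's; eight of ten gaps move by 1.2 kcal/mol or less; of the 154 pairs whose gap is called in electronic energy, the order in free energy is the same in 138, the reverse in none and too close to call in 16; this pair is one of those counted.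

As for a further pair of this class, the gap in free energy is estimated as the gap in electronic energy, plus or minus 1.2 kcal/mol in eight cases of ten; a single barrier is another matter: its median move, 1.3 kcal/mol, is at least twice the gap's, 0.6 kcal/mol; none of these numbers says how accurate the harmonic treatment is.

With 0.1 kcal/mol, the move of this pair's gap lies within the allowance of 1.2 kcal/mol; the order of the two holds, with the 3-fluorophenyl member the lower in electronic energy as in free energy.

How often such an estimate holds was counted on some computed cases of the class; for further cases it may hold less often.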